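In `CCOc1ccc(-[c:9]2[n:5][n:8][n:7](C)[n:4]2)cc1>>CCOc1ccc([C:9]#[N+:4][N-:7]C)cc1.[N:5]#[N:8]`, the bonds that have to break are C9-N5 and N7-N8. As drawn, from left to right, this step is a loss of dinitrogen from a 2-substituted tetrazole to a nitrile imine. The reactant, `CCOc1ccc(-[c:9]2[n:5][n:8][n:7](C)[n:4]2)cc1`, contains a five-membered ring of one carbon and four nitrogen atoms. Around that ring, C9 is bonded to N5 and N4, N8 lies between N5 and N7, and N4 stands between N7 and C9. C9 bears no hydrogen; its substituent outside the ring is a benzene ring. The benzene carbon opposite the point of attachment to C9 carries an ethoxy group, joined through its oxygen. N7 carries a methyl group, while N4, N5 and N8 bear no substituent. The reactant has no formal charges. The product side holds two molecules. One is `[N:5]#[N:8]`, dinitrogen, built from N5 and N8, with N8-N5 drawn as a triple bond. The other, `CCOc1ccc([C:9]#[N+:4][N-:7]C)cc1`, is an open chain that keeps the ethoxy-substituted benzene ring on C9. In this chain, C9-N4 is drawn as a triple bond. N4 bears a formal positive charge and is singly bonded to N7, which bears a formal negative charge and the methyl group. No pair of atoms is bonded on the product side that was unconnected in the reactant. Electronic energies in the gas phase are used throughout; only the level of the energy changes: the geometries are those of B3LYP-D3(BJ)/def2-SVP; reaction energies are differences between the separate, relaxed molecules of the two sides. This step's reaction energy reads 23.9 kcal/mol at B3LYP/def2-SVP and 27.7 kcal/mol at B3LYP-D3(BJ)/def2-SVP; the shift is +3.8 kcal/mol. Over 274 counted steps of this class, the same change of level shifts the reaction energy by +3.6 kcal/mol in the median, by +2.9 kcal/mol to +4.3 kcal/mol in eight of ten; this step is among those counted and lies inside that span. With a further step of this class in hand, add 3.6 kcal/mol to its reaction energy at B3LYP/def2-SVP to estimate the one at B3LYP-D3(BJ)/def2-SVP; the margin is 0.7 kcal/mol (how far the span above reaches from its median); what the margin covers is the shift's spread among the counted steps, not the error of either level. This step by the rule: 23.9 kcal/mol plus 3.6 kcal/mol comes to 27.5 kcal/mol, where B3LYP-D3(BJ)/def2-SVP gives 27.7 kcal/mol; 0.2 kcal/mol apart, inside the margin.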